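Which groups sit on the reacting atoms? The reaction as drawn is `CC(=O)c1cccc([C:9]#[N+:3][S-:2])c1.CO[CH:7]=[CH2:4]>>CO[C@H:7]1[C:9](c2cccc(C(C)=O)c2)=[N:3][S:2][CH2:4]1`. In `CC(=O)c1cccc([C:9]#[N+:3][S-:2])c1` a chain of three atoms, C9, N3 and S2, stands on a benzene ring. C9 is the carbon bonded to that ring, and C9-N3 is drawn as a triple bond. N3 is bonded to S2 and bears a formal plus charge, while S2, at the open end of the chain, bears a formal minus charge. The ring also carries an acetyl group meta to C9, and this group has no bond to any labelled atom. In `[CH2:4]=[CH:7]OC` the reacting atoms are the two ends of a carbon-carbon double bond. C7 bears a methoxy group and one hydrogen. C4 is a methylene end with two hydrogens.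

Which new bonds does the product show? In `CO[C@@H:7]1[CH2:4][S:2][N:3]=[C:9]1c1cccc(C(C)=O)c1` C9-C7 forms and S2-C4 forms, so the two ends of the chain are joined to the two ends of the double bond. The product has a five-membered ring, and going round it one meets S2, N3, C9, C7 and C4.

Which end meets which? The methoxy-bearing C7 is bonded to the aryl-bearing C9, so these two substituted ring carbons stand next to each other. The methylene carbon C4 is the one bonded to sulfur.

What becomes of the bonds already there? C7-C4 drops to a single bond. C9-N3 is triple in the reactant and double in the product. N3 stays bonded to S2, and neither atom bears a formal charge in the product. C7 carries four different groups there and is a stereocentre. The methoxy group, the benzene ring and the acetyl group keep their bonds as drawn.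

How high is the barrier of this step?

Each number in a solvent rests on single points at the gas-phase geometries, in electronic energy at B3LYP-D3(BJ)/def2-SVP, and is set against the gas phase; the barrier is counted from the complex of the two partners; up to 0.5 kcal/mol counts as about the same. For this step the calculation gives a barrier of 17.3 kcal/mol in the gas phase.

With the conductor-like model, acetonitrile raises the barrier by 1.0 kcal/mol; toluene raises it by 0.5 kcal/mol: the second counts as about the same as in the gas phase. With SMD, acetonitrile raises the barrier by 1.0 kcal/mol; toluene raises it by 0.6 kcal/mol. The conductor-like model and SMD lie within 0.5 kcal/mol of each other in the barrier, for each solvent.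

Charges are IAO charges. The labelled atoms are C9, N3 and S2 of the chain and C7 and C4 of the double bond; at them C9-C7 and S2-C4 form, C9-N3 goes from triple to double and C7-C4 drops to a single bond. At the transition state the labelled atoms bear about as much charge, signs aside, as at the reactant end of the path. Take 100 steps computed alike whose labelled atoms bear about as much charge, signs aside, at the transition state: acetonitrile in the conductor-like model lowers the barrier in 46 of them, leaves it about the same in 36 and raises it in 18; this step is among the 18 with the higher barrier; in SMD acetonitrile raises this step's barrier.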